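Let us begin with what the forecaster can see: the two structures, the bonds that change, the level and the medium. It sees no number from the calculation, neither an energy nor a length. So we put on the board what it has, the step as drawn: `C1CC1[NH2+:5][BH3-:8].C[C@@H](F)[CH:7]=[O:6]>>C1CC1[NH:5][BH2:8].C[C@@H](F)[CH2:7][OH:6]`.

The step drawn here, read from left to right, is a transfer of two hydrogens from an amine borane to a carbonyl group.

Partner A is `[BH3-:8][NH2+:5]C1CC1`, which bears H5, H8, N5 and B8, and partner B is `C[C@@H](F)[CH:7]=[O:6]`, which bears O6 and C7.

Reading the drawing, H5 stands on N5 and H8 stands on B8, while C7 is double-bonded to O6. The bonds H5-O6 and H8-C7 form, and H5-N5 and B8-H8 break. A cyclopropyl ring stands on N5, and a fluorine stands on the carbon next to C7.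

The forecaster reasoned that the fluorine would pull electron density away from C7 and make it more willing to accept the hydride. It reasoned that the cyclopropyl group would make H5 a bit more acidic. The forecaster concluded that the barrier would lie somewhat below that of an unsubstituted amine borane with an unactivated aldehyde.

The forecaster then reasoned that O6 would become strongly basic only once the hydride had begun to arrive. It expected the hydride transfer to lead and the proton transfer to lag. B8-H8 should therefore be noticeably stretched at the transition state, and H5-O6 should remain long. Averaged over both transfers, the transition state should stand roughly midway between reactant and product, and the forecaster concluded that it was central.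

Now we turn to the optimised structure, and we take H5 to begin with. On the nitrogen side the path runs from H5-N5 at 1.03 Å at the reactant end of the path to H5-N5 at 1.11 Å at the transition state. On the oxygen side the optimised structure has H5-O6 at 1.44 Å. The forecast of 1.55 Å for H5-O6 is 0.11 Å longer than the calculated value.

Next we follow H8. The path carries it from B8-H8 at 1.23 Å at the reactant end of the path to B8-H8 at 1.35 Å at the transition state. The forecast of 1.40 Å for B8-H8 is 0.05 Å longer than the calculated value and counts as a hit. At the carbon end of that transfer the distance runs from H8-C7 at 1.40 Å to H8-C7 at 1.11 Å at the product end of the path.

How far have the bonds come? For this question, by bond order is meant the Wiberg bond order in the IAO basis, by charge the IAO charge, at B3LYP-D3(BJ)/def2-SVP. Around H5 the calculation has an H5-N5 bond order of 0.65 at the transition state and an H5-O6 bond order of 0.23. Around H8 we read a B8-H8 bond order of 0.53 and an H8-C7 bond order of 0.40. Set against the end points, H5-O6 has covered 24% of the way to its product bond order, and H5-N5 has covered 23% of the way to its product bond order. On the other side, B8-H8 has covered 45% of the way to its product bond order, and H8-C7 has covered 42% of the way to its product bond order. At the transition state, H5-N5 is less advanced than B8-H8. On average the four forming and breaking bonds stand at 34% of their change in bond order at the transition state, and the optimised structure has a synchronicity of 0.80 at the transition state. The blind forecast that the transition state would be central does not hold: this is an early transition state.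

Charge moves as well, so we look at the two partners as wholes. Partner A has given up 0.28 e of charge at the transition state, and partner B has taken up 0.28 e of charge at the transition state. Within partner A, boron goes from -0.35 e on B8 at the reactant end of the path to -0.17 e on B8 at the transition state. In the frontier orbitals, the gap from the HOMO of partner A to the LUMO of partner B at B3LYP-D3(BJ)/def2-SVP, 6.0 eV, is smaller than the gap from the HOMO of partner B to the LUMO of partner A at B3LYP-D3(BJ)/def2-SVP, 8.0 eV.

That leaves the energy, which we have kept for the end of our board. Here, unless the sentence names something else, read every energy as electronic energy at ωB97M-V/def2-TZVP on geometries from B3LYP-D3(BJ)/def2-SVP in the gas phase and every barrier as measured from the separated molecules. We start with the price of reshaping the two molecules. The electronic distortion energy of partner B at B3LYP-D3(BJ)/def2-SVP in the gas phase, 13.0 kcal/mol, is smaller than that of partner A, 15.7 kcal/mol. Beside that price stands an electronic interaction energy of -33.8 kcal/mol between the two distorted partners at the transition state at B3LYP-D3(BJ)/def2-SVP in the gas phase. For the step as a whole the calculation has a -26.6 kcal/mol reaction energy at ωB97M-V/def2-TZVP//B3LYP-D3(BJ)/def2-SVP in the gas phase, in electronic energy, between the separate, relaxed molecules of the two sides. Starting from the complex, the climb comes out as a barrier of 10.9 kcal/mol at ωB97M-V/def2-TZVP//B3LYP-D3(BJ)/def2-SVP in the gas phase, in electronic energy, above the complex of the two partners. Starting from the separated molecules, we arrive at a barrier of 1.5 kcal/mol at ωB97M-V/def2-TZVP//B3LYP-D3(BJ)/def2-SVP in the gas phase, in electronic energy, above the separated molecules. The blind forecast of 17.0 kcal/mol for the barrier in electronic energy above the separated molecules at ωB97M-V/def2-TZVP//B3LYP-D3(BJ)/def2-SVP in the gas phase lies 15.5 kcal/mol over the calculated value.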